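`COCC[N+:5]([B-:9](F)(F)[CH2:4][CH:6]=[CH2:8])=[CH2:2]`

C8-C2 to make, C4-B9 to break, in this step: `COCC[N+:5]([B-:9](F)(F)[CH2:4][CH:6]=[CH2:8])=[CH2:2]>>COCC[N:5]([B:9](F)F)[CH2:2][CH2:8][CH:6]=[CH2:4]`.

As drawn, from left to right, this step is a transfer of the allyl group from boron to the imine carbon within the adduct of an allylborane with an imine, over a ring of six, giving an aminoborane.

Left side first. The reactant is a single molecule carrying two formal charges, plus on N5 and minus on B9. N5 and C2 share a double bond, and C2 is a bare methylene end. The allyl chain is tied to B9 through C4; its double bond is C6-C8, and C8, the terminal methylene, is the partner of C2 in the new bond. B9 carries two fluorines as well, and N5 carries a methoxyethyl group.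

Right side now. The product is also a single molecule, this one with no formal charges at all. C8-C2 is the new bond, and C4-B9 is lost, which leaves C4 with no tie to boron. N5-C2 drops to a single bond. C8-C6 drops to a single bond too, and C6-C4 rises to a double bond. The allyl chain has swapped ends: it is now held through C8, and C4 is the terminal methylene. C2, C8, C6 and C4 make one unbranched chain of four carbons on N5, with the double bond at its free end.

The two reaction energies told here are taken between the reactant and the product, each at its lowest located minimum, as the product side's energy less the reactant side's; geometries, harmonic frequencies and energies are all computed at B3LYP-D3(BJ)/def2-SVP in the gas phase; throughout this class one molecule becomes another. The correction of this step is +1.8 kcal/mol: its reaction energy is -22.5 kcal/mol in electronic energy and -20.7 kcal/mol with zero-point energy. Zero-point energy is what vibrations hold even at absolute zero; no molecule is gained or lost here, so the correction reflects stiffer or softer vibrations, not more or fewer of them. For the 14,077 computed steps of whatever class in which one molecule becomes another, the largest with 26 non-hydrogen atoms, around a median of 0.0 kcal/mol, four in five of the corrections lie from -0.9 kcal/mol to +1.8 kcal/mol; for any such step of a class not counted here the electronic reaction energy stands as the estimate; margin 1.8 kcal/mol. +1.8 kcal/mol is the median correction of 42 counted steps of this one class; four in five of them lie from +1.4 kcal/mol to +2.2 kcal/mol; this step's own correction lies inside that range. For a further step of the class: add 1.8 kcal/mol to its electronic reaction energy to obtain the one with zero-point energy; margin 0.4 kcal/mol (how far that range reaches from its median); neither margin says how accurate a reaction energy is at this level: each measures the spread of the correction. Worked on this step, the rule by the count of molecules keeps -22.5 kcal/mol; computed: -20.7 kcal/mol; 1.8 kcal/mol apart, inside the count's margin of 1.8 kcal/mol. The class's rule on this step: -22.5 kcal/mol plus 1.8 kcal/mol gives -20.7 kcal/mol, which is the computed value to the tenth; on this step the class's rule is the closer of the two.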